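Notes on one step. The forecaster could see the structures of both ends, the list of bonds that change, the level, the medium and what was being asked; it saw no number of the calculation.

The reaction as drawn:

`O=[C:7]1[CH:4]=[C:1](C(F)(F)F)[C@H:3]1C(F)F>>O=[C:7]=[CH:4]/[C:1](C(F)(F)F)=[CH:3]/C(F)F`

As drawn, from left to right, this step is an electrocyclic ring opening of a cyclobutenone to a vinylketene.

Reading the left side first: there is a four-membered ring of C7, C4, C1 and C3. C7 carries the carbonyl oxygen. C4 holds one hydrogen and is double-bonded to C1, and C1 bears the trifluoromethyl group. C3 bears the difluoromethyl group and one hydrogen, and it closes the ring back to C7.

On the right side the ring is gone, leaving an open chain that runs from the oxygen through C7, C4 and C1 to C3, with the difluoromethyl group at its end. So C7-C3 breaks. C7-C4 rises to a double bond, which makes C7 a ketene carbon. C1-C3 rises to a double bond, and C4-C1 drops to a single bond. Nothing on the list is marked as a bond that forms from scratch, so this is one bond lost and three reorganised.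

From these structures the forecaster expected a barrier in the range typical of four-ring openings that lead to ketenes. The forecaster reasoned that the fluoroalkyl groups would raise that barrier slightly. The forecaster argued that the fluorines on the difluoromethyl group should mildly destabilize the partial radical or anionic character developing at C3, but it was mistaken about anionic character, which these electron-withdrawing fluorines stabilize. The forecaster pictured C7-C3 at the transition state as stretched well beyond a single bond and short of complete separation. The forecaster assumed a roughly thermoneutral to mildly endothermic reaction, and it concluded that the transition state should sit centrally between reactant and product.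

Now the calculation, beginning with the geometry. The saddle point carries a single imaginary frequency of 601i cm-1. The ring bond that opens starts from a C7-C3 distance of 1.58 Å at the reactant end of the path, and the saddle point has a C7-C3 distance of 2.13 Å at the transition state. The forecast of 2.12 Å for C7-C3 was 0.01 Å too short, which counts as a hit.

How far have the bonds come at that point? The charges are IAO charges and the bond orders are of Wiberg's kind, in the IAO basis, at B3LYP-D3(BJ)/def2-SVP. For the bond that breaks, the saddle point shows a C7-C3 bond order of 0.41 at the transition state. C7-C3 has covered 58% of the way to its product bond order. Along the chain the same structure has a C7-C4 bond order of 1.29 and a C1-C3 bond order of 1.30. The bond between those two stands at a C4-C1 bond order of 1.45. As for where the saddle point sits on the path, the blind forecast that the transition state would be central holds: this is a central transition state. Along the path the bonds change in one stage.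

Next, the atoms at the two ends of the opening bond. Across it stand C7 with a charge of 0.39 e at the reactant end of the path and C3 with a charge of -0.20 e. Across the same pair, the saddle point has C7 with a charge of 0.42 e at the transition state and C3 with a charge of -0.26 e.

Now the energies. What follows is electronic energy at ωB97M-V/def2-TZVP on geometries from B3LYP-D3(BJ)/def2-SVP in the gas phase wherever nothing else is named, with each barrier counted from the minimum at the reactant end of the path. For the step as a whole there is a -1.4 kcal/mol reaction energy in electronic energy between the minima at the two ends of the path at ωB97M-V/def2-TZVP//B3LYP-D3(BJ)/def2-SVP in the gas phase.

Three checks on the medium come next. Going from the gas phase to a conductor-like polarizable continuum model of toluene at B3LYP-D3(BJ)/def2-SVP, in electronic energy, moves the barrier, counted from the reactant at its lowest located minimum, by 0.6 kcal/mol, which counts as about the same. Going from the gas phase to a conductor-like polarizable continuum model of acetonitrile at B3LYP-D3(BJ)/def2-SVP, in electronic energy, moves the barrier, counted from the reactant at its lowest located minimum, by 1.0 kcal/mol, which counts as about the same. Going from the gas phase to the SMD (solvation model based on density) continuum model of acetonitrile at B3LYP-D3(BJ)/def2-SVP, in electronic energy, raises the barrier, counted from the reactant at its lowest located minimum, by 1.3 kcal/mol.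

That leaves the height of the climb itself, across the methods. With the saddle point and the minima on both sides kept as optimised at B3LYP-D3(BJ)/def2-SVP, the barrier in electronic energy above the minimum at the reactant end of the path in the gas phase comes to 25.3 kcal/mol at B3LYP-D3(BJ)/def2-SVP, 25.8 kcal/mol at B3LYP/6-31G(d), 25.6 kcal/mol at B3LYP-D3(BJ)/6-31G(d), 28.3 kcal/mol at ωB97X-D/def2-TZVP and 27.8 kcal/mol at ωB97M-V/def2-TZVP. The blind forecast of 30.0 kcal/mol for the barrier in electronic energy above the minimum at the reactant end of the path at ωB97M-V/def2-TZVP//B3LYP-D3(BJ)/def2-SVP in the gas phase was 2.2 kcal/mol too high.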